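Bonds to make in `CC[C:5]#[N+:6][N-:8]C.[CH:1]#[CH:3]>>CC[c:5]1[n:6][n:8](C)[cH:3][cH:1]1`: C5-C1 and N8-C3. As drawn, from left to right, this step is a 1,3-dipolar cycloaddition of a nitrile imine to an alkyne. No atom-to-atom link breaks outright: C5-N6 and C1-C3, each drawn triple on the left, are ring bonds on the right. The nitrile imine is a three-atom chain of C5, N6 and N8. C5 carries an ethyl group, N6 has the formal plus charge, and N8 has the formal minus charge and carries a methyl group. The alkyne is plain ethyne, with one hydrogen each on C1 and C3. New on the right is a neutral five-membered ring, with both formal charges gone. C5 now bears the ethyl group, N6 and C1; N8 bears the methyl group, N6 and C3. Electronic energies in the gas phase, barriers from the separated molecules; both levels on geometries from B3LYP-D3(BJ)/def2-SVP. At B3LYP/def2-SVP this step's barrier is 8.1 kcal/mol, at B3LYP-D3(BJ)/def2-SVP 3.7 kcal/mol: a move by -4.4 kcal/mol. Eight of ten of the 112 steps of its class computed alike show a move between -7.6 kcal/mol and -4.8 kcal/mol, with a median of -6.0 kcal/mol: this step lies over the upper end of that span. What carries over to a next step computed alike is the barrier at B3LYP/def2-SVP plus the class's median, with an allowance of 1.6 kcal/mol, as an estimate of the barrier at B3LYP-D3(BJ)/def2-SVP: of the steps counted, eight of ten or more bear that out. Left as it stands, this step's 8.1 kcal/mol at B3LYP/def2-SVP lies 4.4 kcal/mol from its barrier at B3LYP-D3(BJ)/def2-SVP; the sum with the median, 2.1 kcal/mol, is 1.6 kcal/mol off, within the allowance; the allowance is the greater distance from the median to an end of the span, so a step past the end nearer the median may still lie within it. The 112 steps counted include this step.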